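The forecaster's first thought went to the alkene carbon that carries two groups besides its double bond. The step is drawn as `C1C[N+:8]([O-:5])=[CH:1]C1.C[C:6](CO)=[CH2:4]>>C[C@@:6]1(CO)[C@@H:1]2CCC[N:8]2[O:5][CH2:4]1`. As drawn, from left to right, this step is a 1,3-dipolar cycloaddition of a nitrone to an alkene. Partner A is `[O-:5][N+:8]1=[CH:1]CCC1`, which bears C1, O5 and N8, and partner B is `[CH2:4]=[C:6](C)CO`, which bears C4 and C6.

Partner A is a ring of five atoms. In it, C1 is the ring carbon doubly bonded to N8, and N8 also holds O5. In partner B, C6 bears a methyl and a hydroxymethyl group, while C4 is a plain methylene end. C1-C6 and O5-C4 are the two new bonds, and C1-N8 drops to a single bond, as does C6-C4, so a new ring closes. The path followed here is the exo one.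

The forecaster reasoned that a new bond at such a fully substituted carbon should trail the other one. It expected the groups on C6 to hold C1-C6 at a long distance in the transition state. It expected O5-C4, at the open methylene end, to be the shorter of the two. The forecaster judged that the alkene would pull neither way electronically. The forecaster concluded that the transition state would be central. For the climb, the forecaster assumed that two groups on one alkene carbon would add cost on approach. It thought the hydroxyl group would give only weak help. It judged that the ring of partner A would be somewhat constrained and reactive. The forecaster inferred a single figure for the barrier from comparable cases.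

Start with the geometry of the saddle point. The calculation has C1-C6 at 2.16 Å at the transition state. The forecast of 2.35 Å for C1-C6 was 0.19 Å too long. At the oxygen end the optimised structure shows O5-C4 at 2.00 Å. For that contact, the forecast of 2.05 Å for O5-C4 was 0.05 Å too long, which counts as a hit. The closed ring has C1-C6 at 1.58 Å at the product end of the path and O5-C4 at 1.42 Å.

To gauge the bonds themselves, note that bond orders are Wiberg bond orders in the IAO basis and charges are IAO charges, at B3LYP-D3(BJ)/def2-SVP. The two new bonds carry a C1-C6 bond order of 0.42 at the transition state and an O5-C4 bond order of 0.43. The two old double bonds stand at a C1-N8 bond order of 1.30 and a C6-C4 bond order of 1.43. On average the two forming bonds stand at 44% of their change in bond order, and at the transition state, O5-C4 and C1-C6 are about equally far along. Along the path the bonds change in one stage. On the position of the saddle point, the blind forecast that the transition state would be central holds: the saddle point is central.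

Energy comes next, and unless something else is named, an energy here is an electronic energy at ωB97X-D/def2-TZVP on geometries from B3LYP-D3(BJ)/def2-SVP in the gas phase and a barrier is counted from the separated molecules. Closing the ring gives a -24.2 kcal/mol reaction energy at ωB97X-D/def2-TZVP//B3LYP-D3(BJ)/def2-SVP in the gas phase, in electronic energy, between the separate, relaxed molecules of the two sides. Turning to the orbitals, the gap from the HOMO of partner A to the LUMO of partner B at B3LYP-D3(BJ)/def2-SVP, 6.1 eV, is smaller than the gap from the HOMO of partner B to the LUMO of partner A at B3LYP-D3(BJ)/def2-SVP, 6.5 eV. Bending each partner into its saddle-point shape has a price, and the electronic distortion energy of partner A at B3LYP-D3(BJ)/def2-SVP in the gas phase, 18.1 kcal/mol, is larger than that of partner B, 15.9 kcal/mol. Set against those costs is an electronic interaction energy of -24.4 kcal/mol between the two distorted partners at the transition state at B3LYP-D3(BJ)/def2-SVP in the gas phase. The 18.1 kcal/mol of electronic energy to distort partner A, the 15.9 kcal/mol of electronic energy to distort partner B and the electronic interaction energy of -24.4 kcal/mol between them add up to the barrier of 9.6 kcal/mol in electronic energy above the separated molecules at B3LYP-D3(BJ)/def2-SVP in the gas phase. For the climb itself the calculation reports an 18.2 kcal/mol barrier at ωB97X-D/def2-TZVP//B3LYP-D3(BJ)/def2-SVP in the gas phase, in electronic energy, above the separated molecules. The blind forecast of 15.0 kcal/mol for the barrier in electronic energy above the separated molecules at ωB97X-D/def2-TZVP//B3LYP-D3(BJ)/def2-SVP in the gas phase was 3.2 kcal/mol too low.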